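I start with what is drawn. The reactant is `O=[N+]([O-])[CH2:2]/[CH:6]=[CH:8]\[CH:1]=[CH2:9]`. C2 carries the nitro group and the hydrogen H2. Next to C2 comes C6, doubly bonded to C8. Then comes C1, doubly bonded to the terminal methylene carbon C9. The chain runs C2, C6, C8, C1, C9, and the C6-C8 double bond is drawn cis. That puts C9 on the same side as C2.

Now the bonds. H2-C2 breaks. H2-C9 forms. C9 becomes a methyl carbon. C2-C6 rises to a double bond and C8-C1 rises to a double bond. C6-C8 drops to a single bond and C1-C9 drops to a single bond. I write the whole event once: `O=[N+]([O-])[CH2:2]/[CH:6]=[CH:8]\[CH:1]=[CH2:9]>>O=[N+]([O-])/[CH:2]=[CH:6]/[CH:8]=[CH:1]\[CH3:9]`.

Where is the fork? The list of bonds is identical for both paths. The products differ. The EZ-alkenes path ends in `[CH3:9]/[CH:1]=[CH:8]\[CH:6]=[CH:2]\[N+](=O)[O-]`. The ZZ-alkenes path ends in `[CH3:9]/[CH:1]=[CH:8]\[CH:6]=[CH:2]/[N+](=O)[O-]`. In both, the methyl group stands cis across C8-C1. The difference lies at C2-C6, where the nitro group ends up trans to C8 in one product and cis to C8 in the other.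

What would one expect from the structures alone? The forecaster pictured the shift as one hydrogen carried across a cyclic array from C2 to C9. The forecaster reasoned that the nitro group on C2 could point outward from that array or inward toward its other end. The outward placement should leave the nitro group free of contacts and should lead to the trans arrangement, the EZ product. The inward placement should press the nitro oxygens against the hydrogen on C1 (the forecaster's mistake, since that hydrogen points outward from the array) and against the developing methyl group, and it should lead to the ZZ product. The forecaster thought that conjugation of the nitro group with the new double bond would not discriminate between the two. The forecaster expected that the EZ-alkenes path would have the lower barrier, by an amount it judged typical of an inward against an outward group.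

I need energies now, and I fix the convention: unless something else is named, an energy here is an electronic energy at ωB97M-V/def2-TZVP on geometries from B3LYP-D3(BJ)/def2-SVP in the gas phase, and a barrier is counted from the reactant at its lowest located minimum. On which barrier stands where, the blind forecast that the EZ-alkenes path would have the lower barrier holds: the barrier in electronic energy above the reactant at its lowest located minimum at ωB97M-V/def2-TZVP//B3LYP-D3(BJ)/def2-SVP in the gas phase on the ZZ-alkenes path, 38.4 kcal/mol, is higher than that on the EZ-alkenes path, 35.2 kcal/mol. The difference between them comes next: the barrier in electronic energy above the reactant at its lowest located minimum at ωB97M-V/def2-TZVP//B3LYP-D3(BJ)/def2-SVP in the gas phase of the ZZ-alkenes path lies 3.2 kcal/mol above that of the EZ-alkenes path. The blind forecast of 2.5 kcal/mol for the gap by which the EZ-alkenes path would lie below the other, both barriers taken in electronic energy above the reactant at its lowest located minimum at ωB97M-V/def2-TZVP//B3LYP-D3(BJ)/def2-SVP in the gas phase, came out 0.7 kcal/mol too small, which counts as a hit. I commit to the verdict: the EZ-alkenes path is favoured over the ZZ-alkenes path, of the paths computed.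

What sets the two saddle points apart? I look at the hydrogen in transit, and I need a yardstick: bond orders are Wiberg bond orders in the IAO basis, at B3LYP-D3(BJ)/def2-SVP. On the first path, at the EZ-alkenes transition state, H2-C2 and H2-C9 are about equally far along. On the second path, at the ZZ-alkenes transition state, H2-C2 and H2-C9 are about equally far along. As for the place along the path, the transition state is central in both paths. Setting the two side by side, the two paths are about the same in the mean share of their change in bond order that the two forming and breaking bonds have made, the share of its change in bond order that H2-C9 has made, the share of its change in bond order that H2-C2 has made and the synchronicity, all at the transition state.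

I turn to the product side. In the calculation, the reaction energy in electronic energy between the separate, relaxed molecules of the two sides at ωB97M-V/def2-TZVP//B3LYP-D3(BJ)/def2-SVP in the gas phase on the ZZ-alkenes path, -0.5 kcal/mol, is higher than that on the EZ-alkenes path, -3.4 kcal/mol.

One check remains, the barriers at the level of the geometries themselves: the barrier in electronic energy above the reactant at its lowest located minimum at B3LYP-D3(BJ)/def2-SVP in the gas phase on the EZ-alkenes path, 31.4 kcal/mol, is lower than that on the ZZ-alkenes path, 33.4 kcal/mol.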